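`C/[N:7]=[CH:3]/[C@@H:8](C)[C:4]#N`

The imine nitrogen N7 carries a methyl group and is double-bonded to C3, a carbon with one hydrogen. Beside C3 stands C8, which bears a hydrogen, a methyl group and the cyano group whose carbon is C4. The reaction as drawn is `C/[N:7]=[CH:3]/[C@@H:8](C)[C:4]#N>>C[N:7]([C:4]#N)/[CH:3]=[CH:8]\C`.

Reading the two sides against each other, N7-C4 forms and C8-C4 breaks, so the cyano group moves from C8 to N7. C8-C3 rises to a double bond and C3-N7 drops to a single bond. At the transition state the reacting atoms form a ring of four atoms.

The forecaster expected one transition state with C4 bridging N7 and C8, so the path would run in one stage. It reasoned that the departing fragment would resemble a stabilized cyanide and mistook the remaining one for an iminium, though loss of cyanide from C8 would leave an α-imino carbocation. The forecaster argued that this ion-pair character would loosen C8-C4 well before N7-C4 tightened. The forecaster reasoned that a four-center shift in the gas phase would force charge separation, and that this would raise the barrier. It judged the reaction roughly thermoneutral, so it concluded that the transition state should lie around the midpoint of the path.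

Now for the path itself. The level is B3LYP-D3(BJ)/def2-SVP in the gas phase and the energies are given in electronic energy, unless something else is named; a barrier is counted from the minimum at the reactant end of the path. By bond order is meant the Wiberg bond order in the IAO basis.

In how many stages does the path run? The blind forecast that the path would run in one stage holds: the path runs in one stage.

Around C4, 51% into the stretch of the path in which the bonds change, the electronic energy at B3LYP-D3(BJ)/def2-SVP in the gas phase stands at 59.9 kcal/mol above the minimum at the reactant end of the path; N7-C4 is 1.55 Å long (bond order 0.71), C8-C4 is 1.71 Å long (0.76).

Which of the two bonds at C4 changes ahead of the other? The blind forecast that C8-C4 would change before N7-C4 along the path does not hold: along the path N7-C4 changes before C8-C4. N7-C4 is half changed at 43% of the stretch of the path in which the bonds change, and C8-C4 is half changed at 66% of that stretch.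

Where does the transition state lie? The transition state comes at 67% of that stretch. The blind forecast that the transition state would be central does not hold: judged by how far the bond changes have come, the transition state is late.

How high is that saddle point? The calculation arrives at a 65.5 kcal/mol barrier in electronic energy above the minimum at the reactant end of the path at B3LYP-D3(BJ)/def2-SVP in the gas phase. Beside it stands a 70.4 kcal/mol barrier in electronic energy above the minimum at the reactant end of the path at ωB97M-V/def2-TZVP//B3LYP-D3(BJ)/def2-SVP in the gas phase. On the height of the climb, the blind forecast of 40.0 kcal/mol for the barrier in electronic energy above the minimum at the reactant end of the path at B3LYP-D3(BJ)/def2-SVP in the gas phase lies 25.5 kcal/mol under the calculated value.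

Once more around C4, 100% into the stretch of the path in which the bonds change, the electronic energy at B3LYP-D3(BJ)/def2-SVP in the gas phase stands at 41.3 kcal/mol above the minimum at the reactant end of the path; N7-C4 is 1.35 Å long (bond order 1.14), C8-C4 is 2.30 Å long (0.07).

At 100% of that stretch the path is not yet at its end: the energy there lies 35.4 kcal/mol above the minimum at the product end of the path. The calculation gives a 5.9 kcal/mol reaction energy in electronic energy between the minima at the two ends of the path at B3LYP-D3(BJ)/def2-SVP in the gas phase. At this level and between these minima, the reaction is more uphill than the forecaster's guess of roughly thermoneutral.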